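Which bonds have to be made and broken when `C[C-:7]([CH:2]=[CH2:5])[N+:6]#[C:8]C>>C[C:7]1=[CH:2][CH2:5][C:8](C)=[N:6]1` is read from left to right?

C8-C5 is the one bond to be made, and no bond between two atoms is lost outright. The step drawn here, read from left to right, is a 1,5-electrocyclisation of a C-vinyl nitrile ylide.

The reactant is an open chain. C7 bears the formal negative charge and carries a methyl group, the vinyl group of C2 and C5, and N6. N6 bears the formal positive charge and has a triple bond to C8, which carries the second methyl group. C5 is the methylene end of the vinyl group.

The product is a neutral five-membered ring of C7, C2, C5, C8 and N6. In it, C2-C5 drops to a single bond and C7-C2 rises to a double bond. N6 has a double bond to C8, and C5 is a ring methylene joined to C2 and C8.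

Reaction energies are differences between the reactant and the product, each at its lowest located minimum; the comparison is of electronic energies in the gas phase; one set of geometries, optimised at B3LYP-D3(BJ)/def2-SVP, serves both levels. This step's reaction energy is -42.4 kcal/mol at B3LYP-D3(BJ)/def2-SVP and -52.0 kcal/mol at ωB97M-V/def2-TZVP: a shift of -9.6 kcal/mol. Among the 99 steps counted for this class, the median shift is -8.9 kcal/mol, with eight of ten between -9.8 kcal/mol and -7.5 kcal/mol; among those counted, this step lies inside that span. For a further step of this class, take 8.9 kcal/mol off its reaction energy at B3LYP-D3(BJ)/def2-SVP to estimate the one at ωB97M-V/def2-TZVP, usually to within 1.4 kcal/mol (how far the span above reaches from its median); the margin tells how well the one level can stand in for the other in this class, not how accurate either is. On this step: -42.4 kcal/mol less 8.9 kcal/mol gives -51.3 kcal/mol, against -52.0 kcal/mol at ωB97M-V/def2-TZVP; 0.7 kcal/mol apart, inside the margin.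

How often such an estimate holds was counted on some computed cases of the class; for further cases it may hold less often.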